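Start at the reactant end of the path, with the reaction as drawn: `C[C:4](=[CH2:3])[N-:9][N+:8]#[C:2]C(F)F>>C[C:4]1=[N:9][N:8]=[C:2](C(F)F)[CH2:3]1`. On the left stands an open chain. C4 carries a methyl group and is double-bonded to the methylene end, C3. C4 also carries N9, which bears the formal negative charge. N9 is joined to N8, which bears the formal positive charge. N8 has a triple bond to C2, and C2 carries the difluoromethyl group. A bond from C3 to C2 closes a ring. On the right stands a five-membered ring with two neighbouring nitrogens. Left and right hold the same atoms: nothing leaves and nothing comes in. In the drawn product, C4 keeps its methyl group, C2 keeps the difluoromethyl group, and C3 is a ring methylene between them. The formal charges on N8 and N9 are gone.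

As drawn, from left to right, this step is a 1,5-electrocyclisation of an N-vinyl nitrile imine.

As with any scheme, I read the bonds off the drawing. C2-C3 forms. N9-C4 rises to a double bond. C4-C3 drops to a single bond. C2-N8 is drawn triple on the left and double on the right. The drawing gives me all of that and leaves the energy open, along with the position of the top of the climb.

For the energies that come, unless the sentence names something else, read every energy as electronic energy at B3LYP-D3(BJ)/def2-SVP in the gas phase and every barrier as measured from the minimum at the reactant end of the path. For the bonds, bond orders are Wiberg bond orders in the IAO basis.

The bond to watch is C2-C3: once 24% of the stretch of the path in which the bonds change lies behind, the electronic energy at B3LYP-D3(BJ)/def2-SVP in the gas phase has come to 15.9 kcal/mol above the minimum at the reactant end of the path; C2-C3 measures 2.47 Å (bond order 0.26).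

How high is the top of the climb? The calculation gives a barrier of 16.1 kcal/mol above the minimum at the reactant end of the path, in electronic energy at B3LYP-D3(BJ)/def2-SVP in the gas phase. Right beside it stands a barrier of 13.3 kcal/mol above the minimum at the reactant end of the path, in electronic energy at ωB97M-V/def2-TZVP//B3LYP-D3(BJ)/def2-SVP in the gas phase.

Where does the transition state lie? The transition state is reached at 29% of the stretch of the path in which the bonds change.

What are the length and the bond order of C2-C3 there? Once 29% of the stretch of the path in which the bonds change lies behind, the electronic energy at B3LYP-D3(BJ)/def2-SVP in the gas phase has come to 16.1 kcal/mol above the minimum at the reactant end of the path; C2-C3 measures 2.42 Å (bond order 0.31).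

How far has the new bond come at that point? At the transition state the forming bond stands at 25% of its change in bond order; under 40% counts as early and over 60% as late, so it is early; the per cent of the stretch measures something else, the place on the way.

And where on the path does C2-C3 reach the middle of its change? C2-C3 has made half of its change by 49% of the stretch of the path in which the bonds change.

Then comes C2-C3 once more: once 98% of the stretch of the path in which the bonds change lies behind, the electronic energy at B3LYP-D3(BJ)/def2-SVP in the gas phase has come to 26.6 kcal/mol below the minimum at the reactant end of the path; C2-C3 measures 1.66 Å (bond order 0.96).

At 98% of that stretch the path is not yet at its end: the energy there lies 17.7 kcal/mol above the minimum at the product end of the path. The calculation puts the step at a reaction energy of -44.3 kcal/mol between the minima at the two ends of the path, in electronic energy at B3LYP-D3(BJ)/def2-SVP in the gas phase. B3LYP-D3(BJ)/def2-SVP puts this step's reaction energy too high: on the same geometries ωB97M-V/def2-TZVP gives -55.8 kcal/mol.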